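`CC[c:11]1[n:6][n:7][cH:5][n:10][n:4]1.[CH:2]#[CH:1]>>CC[C@@:11]12[N:6]=[N:7][C@@H:5]([N:10]=[N:4]1)[CH:1]=[CH:2]2`

`CC[c:11]1[n:6][n:7][cH:5][n:10][n:4]1.CO[C:2]#[CH:1]>>CC[C@:11]12[N:6]=[N:7][C@H:5]([N:10]=[N:4]1)[CH:1]=[C:2]2OC`

One class holds both reactions shown: taken from left to right as drawn, either one is a Diels-Alder reaction of an azine with an alkyne.

The azine is the same in both reactions: a six-membered ring of C11, N6, N7, C5, N10 and N4, with an ethyl group on C11 and a hydrogen on C5. On the left-hand side of the hydrogen member its partner is ethyne, in which C2 and C1 share a triple bond and each bears a hydrogen. On the left-hand side of the methoxy member the partner is methoxyethyne, which has a methoxy group on C2 in place of that hydrogen. The right-hand side of each reaction is one bicyclic molecule, in which C11 and C5 are linked by three bridges of two atoms: N6-N7, N4-N10 and C2-C1. Two bonds are new, C11-C2 and C5-C1. No pair of atoms bonded on the left-hand side has lost its bond. On the right-hand side, C11-N4, C11-N6, N10-C5 and N7-C5 are drawn as single bonds, while N4-N10, N6-N7 and C2-C1 are drawn as double bonds. The one changed group sits on an atom whose bonds change: on the left-hand side its oxygen is bonded directly to C2, the atom that receives the new bond to C11, and on the right-hand side it is still on C2, now next to C11 and C1.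

Neither kind of energy has structures of its own: structures and harmonic frequencies are those of B3LYP-D3(BJ)/def2-SVP; the reaction energies compared come from the single level B3LYP-D3(BJ)/def2-SVP, for the gas phase; reaction energies are ranked with their signs, the more negative being the lower, and not ranked at 1.0 kcal/mol or less apart; right-hand side less left-hand side, taken between the separate, relaxed molecules of the two sides: that is either member's reaction energy; a molecule's zero-point-corrected energy takes in, beside the electronic energy, the energy that its harmonic vibrations keep at absolute zero.

The hydrogen member's reaction energy in electronic energy amounts to -42.0 kcal/mol, the methoxy member's to -48.8 kcal/mol: a difference of 6.8 kcal/mol, and the methoxy member lies lower.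

In the zero-point-corrected energy the reaction energy of the hydrogen member is -38.1 kcal/mol and that of the methoxy member -45.1 kcal/mol: a difference of 7.0 kcal/mol, and the methoxy member lies lower.

The difference, the methoxy member's reaction energy less the hydrogen member's, is itself a reaction energy: that of a formal exchange, the methoxy member's reaction run forwards and the hydrogen member's run backwards.

On going from electronic energy to the zero-point-corrected energy the reaction energy of the hydrogen member shifts by +3.9 kcal/mol, the one of the methoxy member by +3.7 kcal/mol; that takes the difference from -6.8 kcal/mol to -7.0 kcal/mol: a change of 0.2 kcal/mol.

For this class the count runs over 100 pairs, which draw on 84 reactions: a reaction energy shifts by 3.5 kcal/mol in the median, a difference by 0.3 kcal/mol (sizes only); eight in ten differences change by 0.5 kcal/mol at most; for the 82 pairs that can be ranked in electronic energy, the ranking in the zero-point-corrected energy is the same in 75, reversed in none and too close to call in 7; this pair was itself counted for the class.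

Looking ahead to the next pair of this class, the difference in electronic energy serves as the estimate in the zero-point-corrected energy, to within 0.5 kcal/mol eight times out of ten; of the 82 ranked pairs the ranking survives in 75; one reaction energy alone shifts by 3.5 kcal/mol in the median, at least double the 0.3 kcal/mol of a difference; the 0.5 kcal/mol reflects how the differences scatter, not how accurate the harmonic treatment is.

The rule, applied to this pair, misses by 0.2 kcal/mol, within the 0.5 kcal/mol allowed; and the methoxy member keeps the lower reaction energy from electronic energy to the zero-point-corrected energy.

How often such an estimate holds was counted on some computed cases of the class; for further cases it may hold less often.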